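`CO[C:3](=O)[C@:4]1(C)[CH:2]=[CH:5][C:7](C(F)F)=[CH:1]1`

Start with what you can see on the ring. C4 carries a methyl group and the ester group, whose carbonyl carbon is C3. Next to C4 stand C1 and C2, and C2 bears one hydrogen. The difluoromethyl group sits on C7, which is bonded to C1 and C5. The reaction as drawn is `CO[C:3](=O)[C@:4]1(C)[CH:2]=[CH:5][C:7](C(F)F)=[CH:1]1>>CO[C:3](=O)[C@H:2]1[C:4](C)=[CH:1][C:7](C(F)F)=[CH:5]1`. The step drawn here, read from left to right, is a [1,5]-sigmatropic shift of an acyl group around a cyclopentadiene ring. C3-C4 breaks and C3-C2 forms. C4-C1 and C5-C7 each rise to a double bond, and C2-C5 and C7-C1 each drop to a single bond.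

What would you expect from the structures alone? The forecaster reasoned that an ester carbon should migrate more readily than an alkyl group because its carbonyl pi system could interact with the diene during the passage across the ring edge. It reasoned that this would bring the barrier below that of a methyl shift. The forecaster judged that the difluoromethyl group on C7 would leave the barrier roughly where an unsubstituted analog would have it. The forecaster expected the product to lie below the reactant in energy. It reasoned that the product would shed the gem-disubstitution at C4 and would place the methyl group on a ring double bond.

So how high is the barrier? The level is ωB97M-V/def2-TZVP//B3LYP-D3(BJ)/def2-SVP in the gas phase, the energies are given in electronic energy and a barrier is counted from the reactant at its lowest located minimum, unless something else is named. The calculation gives a barrier of 30.4 kcal/mol at ωB97M-V/def2-TZVP//B3LYP-D3(BJ)/def2-SVP in the gas phase, in electronic energy, above the reactant at its lowest located minimum. The blind forecast of 26.0 kcal/mol for the barrier in electronic energy above the reactant at its lowest located minimum at ωB97M-V/def2-TZVP//B3LYP-D3(BJ)/def2-SVP in the gas phase turned out 4.4 kcal/mol too low.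

Now walk through the kinds of energy. Zero-point energy brings a barrier of 29.0 kcal/mol at ωB97M-V/def2-TZVP//B3LYP-D3(BJ)/def2-SVP in the gas phase, in electronic energy with zero-point energy, above the reactant at its lowest located minimum. Enthalpy comes next, with a barrier of 28.9 kcal/mol at ωB97M-V/def2-TZVP//B3LYP-D3(BJ)/def2-SVP in the gas phase, in enthalpy, above the reactant at its lowest located minimum. What is the free energy of activation? It is the cost of reaching the transition state once the motions of the molecule at a given temperature are counted in. The harmonic treatment gives you a barrier of 30.1 kcal/mol at ωB97M-V/def2-TZVP//B3LYP-D3(BJ)/def2-SVP in the gas phase, in free energy (harmonic, 1 atm), above the reactant at its lowest located minimum. A change of standard state gives a barrier of 30.1 kcal/mol at ωB97M-V/def2-TZVP//B3LYP-D3(BJ)/def2-SVP in the gas phase, in free energy (harmonic, 1 M), above the reactant at its lowest located minimum. Turn to the low modes and you meet a barrier of 29.4 kcal/mol at ωB97M-V/def2-TZVP//B3LYP-D3(BJ)/def2-SVP in the gas phase, in free energy (low modes after Grimme, 1 atm), above the reactant at its lowest located minimum. Their partner in the other standard state is a barrier of 29.4 kcal/mol at ωB97M-V/def2-TZVP//B3LYP-D3(BJ)/def2-SVP in the gas phase, in free energy (low modes after Grimme, 1 M), above the reactant at its lowest located minimum.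

From where do you count? A second starting point brings in a barrier of 30.3 kcal/mol at ωB97M-V/def2-TZVP//B3LYP-D3(BJ)/def2-SVP in the gas phase, in electronic energy, above the minimum at the reactant end of the path.

And where does the step lead? The step has a -2.6 kcal/mol reaction energy at ωB97M-V/def2-TZVP//B3LYP-D3(BJ)/def2-SVP in the gas phase, in electronic energy, between the minima at the two ends of the path. It also has a -3.7 kcal/mol reaction energy at B3LYP-D3(BJ)/def2-SVP in the gas phase, in electronic energy, between the minima at the two ends of the path. The calculation adds a -3.6 kcal/mol reaction energy at ωB97M-V/def2-TZVP//B3LYP-D3(BJ)/def2-SVP in the gas phase, in electronic energy, between the reactant and the product, each at its lowest located minimum. The blind forecast of -4.0 kcal/mol for the reaction energy in electronic energy between the reactant and the product, each at its lowest located minimum at ωB97M-V/def2-TZVP//B3LYP-D3(BJ)/def2-SVP in the gas phase turned out 0.4 kcal/mol too low, which counts as a hit.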